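Start with the drawn molecules and what hangs on their reacting atoms: `CC(=O)[C:3]#[N+:5][N-:2]C.CO[C@@H](C)[CH:4]=[O:6]>>CO[C@@H](C)[C@H:4]1[N:2](C)[N:5]=[C:3](C(C)=O)[O:6]1`. Partner A is `C[N-:2][N+:5]#[C:3]C(C)=O`, which bears N2, C3 and N5, and partner B is `CO[C@@H](C)[CH:4]=[O:6]`, which bears C4 and O6. In partner A, C3 carries an acetyl group and N2 carries a methyl group, with N5 linking the two. In partner B, C4 is the aldehyde carbon, and its neighbour is a stereocentre bearing a methoxy group and a methyl group.

As drawn, from left to right, this step is a 1,3-dipolar cycloaddition of a nitrile imine to a carbonyl group.

Both new bonds, C3-O6 and N2-C4, join partner A to partner B, and a ring of five atoms closes. O6-C4 drops to a single bond. C3-N5 is drawn triple in partner A and double in the product. C4 is drawn as a second stereocentre in the product.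

What do the new bonds look like at the transition state? The optimised structure has lengths of 2.21 Å for C3-O6 and 2.09 Å for N2-C4 at the transition state. By bond order is meant the Wiberg bond order in the IAO basis, by charge the IAO charge, at B3LYP-D3(BJ)/def2-SVP. How far has each new bond come there? C3-O6 has covered 19% of the way to its product bond order at the transition state, and N2-C4 has covered 33% of the way to its product bond order. The bonds present in the partners stand at a C3-N5 bond order of 2.05, an O6-C4 bond order of 1.61 and an N2-N5 bond order of 1.45. Where between the two ends does this point lie? The transition state is early, and along the path the bonds change in one stage.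

Which partner gives electrons on the way there? Partner A has given up 0.17 e of charge at the transition state, and partner B has taken up 0.17 e of charge at the transition state.

Now for the energies, and unless the sentence names something else, read every energy as electronic energy at ωB97X-D/def2-TZVP on geometries from B3LYP-D3(BJ)/def2-SVP in the gas phase and every barrier as measured from the complex of the two partners. What does it cost to bend each partner into shape? The electronic distortion energy of partner B at B3LYP-D3(BJ)/def2-SVP in the gas phase, 6.0 kcal/mol, is smaller than that of partner A, 14.6 kcal/mol. Opposite those costs stands an electronic interaction energy of -22.5 kcal/mol between the two distorted partners at the transition state at B3LYP-D3(BJ)/def2-SVP in the gas phase.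

How high is the step for the whole pair? The calculation gives a barrier of 12.6 kcal/mol in electronic energy above the complex of the two partners at ωB97X-D/def2-TZVP//B3LYP-D3(BJ)/def2-SVP in the gas phase. And where does the step end? Product and complex are separated by a -45.3 kcal/mol reaction energy in electronic energy between the minima at the two ends of the path at ωB97X-D/def2-TZVP//B3LYP-D3(BJ)/def2-SVP in the gas phase.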